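What has to happen to the bonds when `COC(=O)[C@:3]12C[C@H](C=O)[C@H:5]([CH:9]=[CH:7]1)[O:1][C:6]2=O>>COC(=O)[C:3]1=[CH:7][CH:9]=[CH:5][C@@H](C=O)C1.O=[C:6]=[O:1]` runs from left to right?

The bonds that have to break are C3-C6 and C5-O1. As drawn, from left to right, this step is a retro-Diels-Alder loss of carbon dioxide from the bicyclic adduct of a 2-pyrone and an alkene.

Start with the reactant, `COC(=O)[C@:3]12[CH:7]=[CH:9][C@H:5]([O:1][C:6]1=O)[C@@H](C=O)C2`. C3 and C5 are its bridgeheads, and three bridges of two atoms each run between them. One bridge is the double bond between C7 and C9, with C7 bonded to C3 and C9 bonded to C5. The second is the cyclic ester link, made of C6, which carries a carbonyl oxygen and is bonded to C3, and O1, which is bonded to C5. The third is a methylene carbon on C3 joined to a carbon that bears an aldehyde group and is bonded to C5. Beyond its three bridges, C3 carries a methyl ester group, and C5 carries one hydrogen.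

C6 leaves with O1 and its carbonyl oxygen as `O=[C:6]=[O:1]`, and in that molecule O1-C6 rises to a double bond. The carbon ring that remains is `COC(=O)[C:3]1=[CH:7][CH:9]=[CH:5][C@@H](C=O)C1`. In it C3-C7 rises to a double bond, C9-C5 rises to a double bond, and C7-C9 drops to a single bond. The methyl ester group stands on C3, one end of the diene, and the carbon bearing the aldehyde group is bonded to C5, the other end.

Every barrier here is an electronic energy at B3LYP-D3(BJ)/def2-SVP; a solvent model enters by single points alone, on the geometries optimised in the gas phase; barriers are heights above the reactant at its lowest located minimum. From the gas phase to a conductor-like polarizable continuum model of toluene this step's barrier goes from 29.5 kcal/mol to 28.8 kcal/mol: a change of -0.7 kcal/mol. Looking at all 400 counted steps of this class, the median of the shifts is -0.9 kcal/mol, and -1.2 kcal/mol to -0.3 kcal/mol is the span of eight in ten; this step belongs to those counted and lies within that span. As for a further step of this class, take 0.9 kcal/mol off the value in the gas phase, and the result estimates that step's barrier in the conductor-like model of toluene, plus or minus 0.6 kcal/mol, the farthest that the span runs from its median; what the margin covers is the shift's spread among the counted steps, not a model's error; at 0.6 kcal/mol the margin is over half of the median's 0.9 kcal/mol: the rule says which way the barrier shifts rather than how far. This step's barrier by the rule is 29.5 kcal/mol less 0.9 kcal/mol, which is 28.6 kcal/mol, beside 28.8 kcal/mol computed in the conductor-like model of toluene; the gap, 0.2 kcal/mol, lies inside the margin; without the 0.9 kcal/mol of the rule the gap is 0.7 kcal/mol. With the geometries unchanged, a better level, ωB97M-V/def2-TZVP, gives this step a gas-phase barrier of 36.6 kcal/mol.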